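On seeing the structures the forecaster thought of a shift of the amidine carbon from oxygen to carbon over an enol unit. The forecaster reasoned that only four atoms would take part, so that the transition state should be a ring of four. It reasoned that such a four-centre shift should be costly, and it expected a high barrier for it. The forecaster argued that the nitrogen groups on the migrating carbon would stabilise positive charge there, and that the enol fragment could carry the complementary negative charge. The forecaster concluded that this ion-pair character should bring the barrier down somewhat, while the charge separation would remain costly without a surrounding medium. For the geometry, the forecaster pictured the old carbon-oxygen bond as stretched, and it expected the new carbon-carbon contact to be the longer of the two. It reasoned that carbon-carbon bonds should form from farther out. The forecaster thought that the transition state would be central, since the stretching of the old bond should balance an undeveloped new bond.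

The drawn structures fix the bookkeeping. The reactant is `[H]/N=[C:3](/N)[O:8]/[C:1](O)=[CH:6]/C`, and the product is `[H]/N=[C:3](/N)[CH:6](C)[C:1](O)=[O:8]`. In the reactant C3 bears an imine nitrogen, an amino group and O8. O8 is bonded to C1, which carries a hydroxyl group and a double bond to C6, and C6 carries a methyl group. Between the two pictures C3-O8 breaks and C6-C3 forms. C6-C1 drops to a single bond, and C1-O8 rises to a double bond. The product is one molecule, a carboxylic acid with the amidine carbon on its alpha carbon. The reacting atoms C3, O8, C1 and C6 form a ring of four atoms at the transition state.

The geometry of that ring is the next question. The calculation places C3-O8 at 1.97 Å and C6-C3 at 2.33 Å at the transition state. For what follows on bonding and charge, charges are IAO charges and bond orders are Wiberg bond orders in the IAO basis, at B3LYP-D3(BJ)/def2-SVP on the data set's geometries. The calculation gives a C3-O8 bond order of 0.30 at the transition state and a C6-C3 bond order of 0.25. On the share of change in each: C3-O8 has made 70% of its change in bond order, and C6-C3 has made 26% of its change in bond order. At the transition state, C6-C3 is less advanced than C3-O8. Over both, the two forming and breaking bonds have made 48% of their change in bond order on average at the transition state. The enol backbone of the ring shows a C6-C1 bond order of 1.34 and a C1-O8 bond order of 1.35. The distribution of charge over the ring is described by a charge of 0.41 e on C3, a charge of -0.39 e on C6 and a charge of -0.50 e on O8.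

The energies need their convention: the level is B3LYP-D3/TZVP in the gas phase and the energies are given in electronic energy, unless something else is named; a barrier is counted from the reactant as the data set optimised it on its own. The RGD1 data set reports no path followed from this saddle point at a DFT level; it assigned the saddle point to this reaction with a trained classifier; the energies, at B3LYP-D3/TZVP, are the set's own, and the bond orders and charges are ours, at B3LYP-D3(BJ)/def2-SVP on the set's geometries. The data set lists this step in the opposite direction: the side told here as the reactant is the one that it lists as the product, and the barrier told here is counted from the data set's own energies of the saddle point and of that side. For the shift of C3 the calculation gives a barrier in electronic energy at B3LYP-D3/TZVP in the gas phase (above the reactant as the data set optimised it on its own) that comes to 48.8 kcal/mol. Between the two sides it gives a reaction energy of -30.2 kcal/mol in electronic energy at B3LYP-D3/TZVP in the gas phase (between the molecules of the two sides, each as the data set optimised it on its own). The way back has a 79.1 kcal/mol reverse barrier in electronic energy at B3LYP-D3/TZVP in the gas phase (above the product as the data set optimised it on its own).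

The verdicts come item by item. On the barrier: the blind forecast of 39.0 kcal/mol for the barrier in electronic energy at B3LYP-D3/TZVP in the gas phase (above the reactant as the data set optimised it on its own) came out 9.8 kcal/mol too low. On the breaking bond: the blind forecast of 1.90 Å for C3-O8 at the transition state came out 0.07 Å too short, which counts as a hit. On the forming bond: the forecast of 2.10 Å for C6-C3 came out 0.23 Å too short. On the position of the saddle point: the blind forecast that the transition state would be central holds: the transition state is central.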